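We start with the bonds on this step, `CO[C:1](=[O:3])[N-:2][N+:5]#[C:9]c1ncco1>>CO[c:1]1[o:3][c:9](-c2ncco2)[n:5][n:2]1`: C9-O3 has to form, and the drawing marks no bond that breaks. C1-O3 drops to a single bond, N2-C1 gains double-bond character, and C9-N5 is drawn triple on the left and as a ring bond on the right. As drawn, from left to right, this step is a ring closure of an N-acyl nitrile imine to a 1,3,4-oxadiazole. The ring closes through the carbonyl oxygen of the alkoxycarbonyl group on nitrogen, not through that group's alkoxy oxygen.

Now the neighbours of those atoms. N2 carries the negative formal charge and N5 the positive one. C9 bears the oxazole ring, and C1 bears the methoxy group along with O3. N2 and N5 are bonded to each other, N5 is bonded to C9 and N2 to C1, so the chain already links the two ends and O3 on C1 has to reach C9. The product is drawn with two five-membered rings, the old one and the new one.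

What do we want to know? How long is C9-O3 at the saddle point? How far has it come there, and has C1-O3 given up its order at the same pace? Has C9-N5 moved yet? Do the two atoms that meet change their charges on the way? And how high is the climb, and where does the step end?

The calculation locates a saddle point with a single imaginary frequency of 245i cm-1, and there we find C9-O3 at 2.20 Å at the transition state. For scale, the path ends with C9-O3 at 1.37 Å at the product end of the path.

Now the electrons. The bond orders are of Wiberg's kind, in the IAO basis and the charges are IAO charges, at B3LYP-D3(BJ)/def2-SVP. On the new bond the saddle point has a bond order of 0.24 for C9-O3 at the transition state, and C9-O3 has made 20% of its change in bond order. The other three bonds on our list stand at a bond order of 1.57 for C1-O3, a bond order of 1.16 for N2-C1 and a bond order of 2.10 for C9-N5. On the position of this point, this is an early transition state, and the path runs in one stage.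

What of the two atoms that meet? For the carbon, the calculation has 0.06 e on C9 at the reactant end of the path, then 0.14 e on C9 at the transition state. For the oxygen, it has -0.47 e on O3 at the reactant end of the path, then -0.45 e on O3 at the transition state.

That leaves the heights. Barriers are counted from the reactant at its lowest located minimum; unless something else is named they are given in free energy (harmonic, 1 M), in the gas phase, at ωB97M-V/def2-TZVP//B3LYP-D3(BJ)/def2-SVP. The climb to the saddle point comes out as a barrier of 10.9 kcal/mol in free energy (harmonic, 1 M) above the reactant at its lowest located minimum at ωB97M-V/def2-TZVP//B3LYP-D3(BJ)/def2-SVP in the gas phase. Does a surrounding medium change the picture? Going from the gas phase to the SMD (solvation model based on density) continuum model of acetonitrile at B3LYP-D3(BJ)/def2-SVP, in electronic energy, moves the barrier, counted from the reactant at its lowest located minimum, by 0.1 kcal/mol, which counts as about the same. And where does the step end? The ring closure comes with a -29.2 kcal/mol reaction energy in free energy (harmonic, 1 M) between the reactant and the product, each at its lowest located minimum at ωB97M-V/def2-TZVP//B3LYP-D3(BJ)/def2-SVP in the gas phase.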